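Start with what hangs on the reacting atoms: `COC[N:9]=[N+:7]=[N-:8].CC[C:3](C)=[CH2:5]>>CC[C@:3]1(C)[N:8]=[N:7][N:9](COC)[CH2:5]1`. As drawn, from left to right, this step is a 1,3-dipolar cycloaddition of an azide to an alkene.

On the left, the azide carries a methoxymethyl group on N9: a methylene joins N9 to an oxygen, and that oxygen bears a methyl group. N9 is the end of the chain of three nitrogens that has a carbon on it. N7, in the middle, carries the formal plus charge. N8, at the other end, carries the formal minus charge and has no group on it. The alkene is a plain hydrocarbon. Its C3 end bears an ethyl group and a methyl group and no hydrogen; its C5 end is a methylene with two hydrogens.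

Across the arrow, two bonds form, and both run from the azide to the alkene. N9-C5 is the new bond from the substituted nitrogen to the methylene end of the alkene. N8-C3 is the new bond from the unsubstituted nitrogen to the carbon with the ethyl and methyl groups. N9-N7 drops to a single bond, and C5-C3 drops to a single bond. N7-N8 is drawn as a double bond on both sides of the arrow, and the product as drawn has no formal charges.

The product is a ring of five atoms: three nitrogens in a row and two carbons. N9 now bears three single bonds, to the methoxymethyl group, N7 and C5. C3 now bears four different groups, ethyl, methyl, N8 and C5, and is drawn as a single stereocentre.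

Electronic energies in the gas phase, barriers from the separated molecules; both levels on geometries from B3LYP-D3(BJ)/def2-SVP. At B3LYP/def2-SVP this step's barrier is 22.9 kcal/mol, at B3LYP-D3(BJ)/def2-SVP 15.3 kcal/mol: a move by -7.6 kcal/mol. Among the 443 steps of its class computed alike the median move is -7.8 kcal/mol; between -9.4 kcal/mol and -6.3 kcal/mol lie eight of ten: this step lies inside that span. The barrier at B3LYP/def2-SVP with the class's median added came within 1.6 kcal/mol of the barrier at B3LYP-D3(BJ)/def2-SVP in eight of ten or more of these steps: allow for as much on a next step of the class. For this step the sum is 15.1 kcal/mol and the barrier at B3LYP-D3(BJ)/def2-SVP 15.3 kcal/mol: 0.2 kcal/mol apart, within the allowance.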